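`O=[S:1]1(=O)[CH2:7][CH:9]=[CH:6][C@H:2]1F>>O=[S:1]=O.F/[CH:2]=[CH:6]\[CH:9]=[CH2:7]`

`O=[S:1]1(=O)[CH2:7][CH:9]=[CH:6][C@H:2]1Cl>>O=[S:1]=O.Cl/[CH:2]=[CH:6]\[CH:9]=[CH2:7]`

The two reactions drawn here belong to one class: read from left to right, each is a cheletropic loss of sulfur dioxide from a 3-sulfolene to a diene.

The single change between the two structures is the group on C2: a fluorine atom in the fluoro member, a chlorine atom in the chloro member. Each reactant is a five-membered ring of one sulfur atom and four carbon atoms, and the sulfur atom carries two oxygen atoms. Around the ring, S1 is joined to C2 and to C7, C2 is joined to C6, C7 is joined to C9, and C9-C6 is the double bond. In both members C7-S1 and C2-S1 break, and no bond forms between atoms that were apart. C9-C6 drops to a single bond, C7-C9 rises to a double bond, and C6-C2 rises to a double bond. The halogen stands directly on a reacting atom: C2 is one of the two carbon atoms whose bond to S1 breaks, and the halogen stays on it. The products are sulfur dioxide and an open-chain diene with the halogen on its end atom C2.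

Every barrier below is computed at B3LYP-D3(BJ)/def2-SVP in the gas phase; for either member a barrier is the height above the reactant at its lowest located minimum; a gap is called only where it is larger than 1.0 kcal/mol; both kinds of energy rest on the geometries computed at B3LYP-D3(BJ)/def2-SVP, and the harmonic frequencies are computed there too; the free energies are for 298.15 K, each molecule taken as an ideal gas at 1 atm.

In electronic energy the barrier is 17.5 kcal/mol for the fluoro member and 20.1 kcal/mol for the chloro member; the gap is 2.6 kcal/mol, and the lower barrier is the fluoro member's.

In free energy one finds a barrier of 15.3 kcal/mol for the fluoro member and of 17.7 kcal/mol for the chloro member; the gap is 2.4 kcal/mol, and the lower barrier is the fluoro member's.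

Going from electronic energy to free energy, the barrier of the fluoro member moves by -2.2 kcal/mol, that of the chloro member by -2.4 kcal/mol; the gap between the two, counted as the chloro member's barrier less the fluoro member's, changes from +2.6 kcal/mol to +2.4 kcal/mol, by 0.2 kcal/mol.

Across 438 counted pairs of 294 reactions in this class, the sizes of the moves have these medians: 2.5 kcal/mol for a barrier, 0.5 kcal/mol for a gap; for eight of ten gaps the move is 1.2 kcal/mol or less; the order that is called in electronic energy, in 266 pairs, stands in free energy in 220, is turned round in none and is too close to call in 46; this pair is one of those counted.

Should a further pair of this class come up, the gap in electronic energy carries over to free energy as it is, within 1.2 kcal/mol in eight cases of ten; against a gap's 0.5 kcal/mol, a barrier's own median move is 2.5 kcal/mol: twice as much or more; none of these numbers says how accurate the harmonic treatment is.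

The gap of this pair moves by 0.2 kcal/mol, which lies within the 1.2 kcal/mol that covers eight cases of ten; the order of the two holds, with the fluoro member the lower in electronic energy as in free energy.

How often such an estimate holds was counted on some computed cases of the class; for further cases it may hold less often.

Outside that comparison, on the same geometries, the more reliable ωB97M-V/def2-TZVP gives electronic barriers of 31.9 kcal/mol for the fluoro member and 35.0 kcal/mol for the chloro member.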